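Start with what is drawn. The reactant `C[CH:4](C)[CH:3]1[CH:9]=[C:5]1O` is a three-membered carbon ring with one double bond. C3 is the saturated ring carbon; it carries the hydrogen H3 and the isopropyl group, whose central carbon is C4. C5 bears the hydroxy group and is drawn doubly bonded to C9, which has one hydrogen of its own. The products are `O[C:5]1=[C:3]=[CH:9]1` and propane, `C[CH2:4]C`. To get there C3 must give up both of its outside substituents. C4-C3 breaks, H3-C3 breaks, and C4-H3 forms, so the hydrogen ends up on the carbon that leaves beside it. C3, C4 and H3 make up a three-membered ring at the transition state, and the change in the ring bonds lies outside that triangle.

What would one expect from the drawing alone? The forecaster pictured the step as the reverse of a two-valent carbon inserting into a carbon-hydrogen bond. The forecaster reasoned that such an extrusion should cost a great deal of energy, and that the barrier should lie close to the energy of reaction. It reasoned that the hydroxy group and the secondary carbon C4 should ease the cost somewhat. In the insertion direction the forecaster thought that the hydrogen would move across before the carbon-carbon bond closes. Run backward, C4-C3 should therefore stretch and give way ahead of the shift of H3, and the path would have the character of two stages over a single saddle point. The forecaster argued that so costly a step should have a transition state resembling the products, and so expected it to be late.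

Now to the path itself. Two conventions are needed. For the energies, the level is B3LYP-D3(BJ)/def2-SVP in the gas phase and the energies are given in electronic energy, unless something else is named; a barrier is counted from the minimum at the reactant end of the path. For the bonds, bond orders are Wiberg bond orders in the IAO basis and charges are IAO charges.

The place to look at the reactant end is the link between the ring and the isopropyl group, and how distant H3 still is from C4: at 2% of the stretch of the path in which the bonds change the electronic energy at B3LYP-D3(BJ)/def2-SVP in the gas phase is 28.4 kcal/mol above the minimum at the reactant end of the path, with C4-H3 at 2.55 Å (bond order 0.01), H3-C3 at 1.10 Å (0.94), C4-C3 at 1.98 Å (0.82).

How high is the top? The calculation gives a 75.2 kcal/mol barrier in electronic energy above the minimum at the reactant end of the path at B3LYP-D3(BJ)/def2-SVP in the gas phase. A single-point energy on the same geometry yields an 82.1 kcal/mol barrier in electronic energy above the minimum at the reactant end of the path at ωB97M-V/def2-TZVP//B3LYP-D3(BJ)/def2-SVP in the gas phase. As to the height, the blind forecast of 72.0 kcal/mol for the barrier in electronic energy above the minimum at the reactant end of the path at B3LYP-D3(BJ)/def2-SVP in the gas phase lies 3.2 kcal/mol under the calculated value.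

Where on the path does that top sit? In the computed profile the transition state lies at 40% of the stretch of the path in which the bonds change. The blind forecast that the transition state would be late does not hold: judged by how far the bond changes have come, the transition state is early.

Which of the three bonds of the triangle has moved furthest at that point? Going by the bond orders, C4-C3 is further along than C4-H3 at the transition state, and at the transition state, H3-C3 is less advanced than C4-C3. The halfway marks give the view over the whole stretch: C4-C3 reaches half of its change at 44% of the stretch of the path in which the bonds change, while C4-H3 reaches half of its change at 53% of that stretch and H3-C3 reaches half of its change at 53% of that stretch. On the sequence of the carbon-carbon cleavage and the hydrogen shift: the blind forecast that C4-C3 would change before C4-H3 along the path has the numbers leaning its way: they put C4-C3 ahead, though not by enough on every measure for a firm call. Regarding the number of stages, the forecast that the path would run in two stages does not hold: along the path the bonds change in one stage.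

What remains is the product end, where the thing to check is whether the former H3 sits on C4 and how distant both are from the ring carbon: at 99% of the stretch of the path in which the bonds change the electronic energy at B3LYP-D3(BJ)/def2-SVP in the gas phase is 41.6 kcal/mol above the minimum at the reactant end of the path, with C4-H3 at 1.10 Å (bond order 0.88), H3-C3 at 1.99 Å (0.06), C4-C3 at 2.87 Å (0.05). At this level the top lies further above the product end than the forecaster expected in putting the barrier close to the energy of reaction.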